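`FC(F)[CH2:3][OH:5].N#CC[N:1]=[CH2:4]`

A difluoromethyl group sits on C3 of the alcohol `OCC(F)F`, and a cyanomethyl group sits on N1 of the imine `C=NCC#N`. The step as drawn is `FC(F)[CH2:3][OH:5].N#CC[N:1]=[CH2:4]>>FC(F)[CH:3]=[O:5].N#CC[NH:1][CH3:4]`. H3 moves from C3 to C4, and H5 moves from O5 to N1. The H3-C4 and H5-N1 bonds form, the H3-C3 and O5-H5 bonds break, C3-O5 rises to a double bond, and C4-N1 drops to a single bond. In the second member an isobutyl group takes the place of the cyanomethyl group, giving the imine `[CH2:4]=[N:1]CC(C)C`, and the alcohol stays the same. The varied group therefore stands directly on N1, an atom that gains a bond, and next to C4.

The forecaster reasoned that the two fluorines would make the alcohol a poor source of hydride. It reasoned that the hydride transfer would be the demanding part of the step. The forecaster expected the cyano group to draw electrons through the methylene spacer and to make C4 a better hydride acceptor. The forecaster expected a less basic N1 as the price, and it judged that price to weigh less than the gain at C4. The isobutyl group was thought to make C4 less electrophilic and N1 more basic. The forecaster expected the cyanomethyl member to have the lower barrier, with a gap limited by the spacer.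

Unless something else is named, an energy here is an electronic energy at ωB97M-V/def2-TZVP on geometries from B3LYP-D3(BJ)/def2-SVP in the gas phase and a barrier is counted from the separated molecules. The blind forecast that the cyanomethyl member would have the lower barrier does not hold: the barrier in electronic energy above the separated molecules at ωB97M-V/def2-TZVP//B3LYP-D3(BJ)/def2-SVP in the gas phase for the isobutyl member, 27.7 kcal/mol, is lower than that for the cyanomethyl member, 29.9 kcal/mol. As for the size of the effect, the blind forecast of 2.0 kcal/mol for the gap by which the cyanomethyl member would lie below the other, both barriers taken in electronic energy above the separated molecules at ωB97M-V/def2-TZVP//B3LYP-D3(BJ)/def2-SVP in the gas phase, came out 4.2 kcal/mol too large. From member to member, the barrier in electronic energy above the separated molecules at ωB97M-V/def2-TZVP//B3LYP-D3(BJ)/def2-SVP in the gas phase of the cyanomethyl member lies 2.2 kcal/mol above that of the isobutyl member.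

The saddle points come next. By bond order is meant the Wiberg bond order in the IAO basis, by charge the IAO charge, at B3LYP-D3(BJ)/def2-SVP. The transition state is central in both members. The varied group stands on N1. The bond to look at next is H5-N1, and there H5-N1 at the transition state of the cyanomethyl member, 1.15 Å, is longer than that bond at the transition state of the isobutyl member, 1.10 Å. At O5, O5-H5 at the transition state of the cyanomethyl member, 1.36 Å, is shorter than that bond at the transition state of the isobutyl member, 1.48 Å. At the carbon end of the step, H3-C4 at the transition state of the cyanomethyl member, 1.51 Å, is shorter than that bond at the transition state of the isobutyl member, 1.56 Å. Now each member on its own. At the transition state of the cyanomethyl member, O5-H5 and H5-N1 are about equally far along, and H5-N1 is further along than H3-C4 at the transition state of the cyanomethyl member. In the other member, O5-H5 and H5-N1 are about equally far along at the transition state of the isobutyl member, and at the transition state of the isobutyl member, H3-C4 is less advanced than H5-N1.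

The atoms that give up and receive H5 can be compared by charge: the charge on N1 at the transition state of the cyanomethyl member, -0.28 e, is more negative than that at the transition state of the isobutyl member, -0.25 e, and the charge on O5 at the transition state of the isobutyl member, -0.55 e, is more negative than that at the transition state of the cyanomethyl member, -0.51 e. The two members are about the same in the H3-C3 distance, the charge on H3, the charge on C3, the charge on H5 and the charge on C4, all at the transition state. The step ends at the aldehyde `O=CC(F)F` and the amine of each member, and the reaction energy in electronic energy between the separate, relaxed molecules of the two sides at ωB97M-V/def2-TZVP//B3LYP-D3(BJ)/def2-SVP in the gas phase for the isobutyl member, 1.1 kcal/mol, is higher than that for the cyanomethyl member, -1.0 kcal/mol.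

And the O5-H5 distance at the transition state, does it go along with the barrier in this pair?

In this pair the lower barrier in electronic energy above the separated molecules at ωB97M-V/def2-TZVP//B3LYP-D3(BJ)/def2-SVP in the gas phase goes with the longer O5-H5 distance at the transition state.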